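How high is the barrier for this step? Let us read the drawing before we reach any energy.

`CC1(C)C[C@](C)(C(N)=O)c2cn(-c3ccccc3)c([CH:2]=[O:5])c21.[RuH2:1]<-1<-2(<-[P](C)(CC[NH:6]1CC[P]2(C)C)C)<-[C-]#[O+]>>CC1(C)C[C@](C)(C(N)=O)c2cn(-c3ccccc3)c([CH2:2][O-:5])c21.[RuH+:1]<-1<-2(<-[NH:6](CC[P]1(C)C)CC[P]2(C)C)<-[C-]#[O+]`

Behind both energies and geometries stands a neural network potential named OrbMol v2.

Begin with the organic partner. It is a pyrrole with a phenyl group on its nitrogen, fused to a five-membered carbocycle. One carbon of that carbocycle carries a pair of methyl groups, and another is a stereocentre carrying a methyl group and a primary amide. The aldehyde, C2 double-bonded to O5, sits on the pyrrole carbon beside the nitrogen.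

Now the metal partner. At the start Ru1 bears carbon monoxide and an amine pincer with two dimethylphosphino arms. Two-carbon links join N6 to each phosphorus, and each arm closes a five-membered ring with Ru1. Ru1 also carries H1 and a further hydride, and N6 carries H6. What happens here is a hydride transfer from ruthenium to a carbonyl carbon, which gives an ion pair. As drawn, C2-H1 forms while Ru1-H1 breaks. In the end drawing, O5 carries a negative charge and Ru1 a positive one, and the further hydride is still on Ru1.

The drawing leaves some things open. Do the partners start apart? The two molecules form a single complex at the start. Does H1 part from Ru1 entirely? The drawing leaves it out, but at the end H1 is still held by Ru1 as well. And what does H6 do? H6 stays on N6, and at the end it holds O5 in an ion pair, and its own move was not followed.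

What shape do the three points take? No bond lengths are given for the start and the end, as too few were checked. Take H1 first, the atom in flight between Ru1 and C2. At the transition state C2-H1 is 1.57 Å, and Ru1-H1 is 1.76 Å at the transition state. The angle Ru1-H1-C2 is 142° at the transition state. Then the carbonyl. O5-C2 is 1.26 Å at the saddle. Now turn to H6. O5···H6 stands at 1.78 Å in the transition state, while N6-H6 measures 1.04 Å at the saddle point. At the saddle point the angle N6-H6-O5 comes to 156°. Last, the pincer's hold on the metal. At the saddle point Ru1-N6 measures 2.18 Å.

Now the energies. OrbMol v2 imitates ωB97M-V/def2-TZVPD, and a small network taught at that level on like steps corrected its electronic energies. Here is the number you asked for. Gas-phase electronic energy is meant, measured from the starting minimum. This step has an activation barrier of 8.2 kcal/mol. One conformer and arrangement of the partners was followed, and a lower one may exist. The end lies 6.2 kcal/mol above the start. In one direction, forward or back, the barrier is near the method's error. Zero-point energy is left out of the electronic energies, while a hydrogen moves in this step. The other steps of the cycle were not calculated.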